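In `O=[C:5]=[CH:1]Cl` a chlorine sits on C1, directly bonded to the ketene carbon C5, which carries an oxygen; in `CC(C)[CH:9]=[C:8]=O` an isopropyl group sits on C9, directly bonded to the ketene carbon C8, which also carries an oxygen. As drawn, from left to right, this step is a [2+2] cycloaddition of two ketenes to a cyclobutane-1,3-dione. In the product C1-C8 and C5-C9 are new bonds, so the four carbons C1, C5, C9 and C8 close a ring. C1-C5 drops to a single bond, and C9-C8 drops to a single bond. Both carbonyl groups remain, and the chlorine and the isopropyl group end up on ring carbons across from each other.

From the structures one would expect C5 and C8 to act as electrophilic centres and C1 and C9 as nucleophilic ones. The forecaster pictured C9 attacking C5 in a polarity match between an electron-poor ketene and a more electron-rich one. That match should ease the barrier. Bringing two cumulene systems together should still cost energy. For the overall energy the forecaster reasoned that trading two carbon-carbon pi bonds for two sigma bonds should pay strongly. It thought the four-membered ring would take part of that gain back. A clearly downhill step should remain.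

For the numbers that come next, barriers are counted from the separated molecules; unless something else is named they are given in electronic energy, in the gas phase, at ωB97M-V/def2-TZVP//B3LYP-D3(BJ)/def2-SVP. The calculation gives a barrier of 22.0 kcal/mol in electronic energy above the separated molecules at ωB97M-V/def2-TZVP//B3LYP-D3(BJ)/def2-SVP in the gas phase. On the height of the saddle point, the blind forecast of 24.0 kcal/mol for the barrier in electronic energy above the separated molecules at ωB97M-V/def2-TZVP//B3LYP-D3(BJ)/def2-SVP in the gas phase was 2.0 kcal/mol too high, which counts as a hit. For the overall step the computed value is a reaction energy of -32.1 kcal/mol in electronic energy between the separate, relaxed molecules of the two sides at ωB97M-V/def2-TZVP//B3LYP-D3(BJ)/def2-SVP in the gas phase. The blind forecast of -25.0 kcal/mol for the reaction energy in electronic energy between the separate, relaxed molecules of the two sides at ωB97M-V/def2-TZVP//B3LYP-D3(BJ)/def2-SVP in the gas phase was 7.1 kcal/mol too high.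

A second starting point for the same saddle point gives a barrier of 25.0 kcal/mol in electronic energy above the complex of the two partners at ωB97M-V/def2-TZVP//B3LYP-D3(BJ)/def2-SVP in the gas phase. The gap between the two zeros can also be stated on its own. Counted from the complex of the two partners the barrier in electronic energy at B3LYP-D3(BJ)/def2-SVP in the gas phase is 5.5 kcal/mol higher than counted from the separated molecules. Keep basis-set superposition in mind: with a double-zeta basis, partners that sit close use each other's basis functions, so the complex and the saddle point both come out a few kcal/mol too low relative to the separated molecules.

The next question is the level of theory, with the geometries left as they are. In the calculation, the barrier in electronic energy above the separated molecules in the gas phase, always with the saddle point and the minima on both sides as optimised at B3LYP-D3(BJ)/def2-SVP, comes to 17.3 kcal/mol at B3LYP-D3(BJ)/def2-SVP, 21.8 kcal/mol at B3LYP/6-31G(d), 20.9 kcal/mol at M06-2X/6-31G(d), 22.9 kcal/mol at M06-2X/def2-TZVP and 22.0 kcal/mol at ωB97M-V/def2-TZVP. Taken singly, set against B3LYP-D3(BJ)/def2-SVP, B3LYP/6-31G(d)//B3LYP-D3(BJ)/def2-SVP raises the barrier, counted from the separated molecules, by 4.5 kcal/mol, both in electronic energy in the gas phase. Likewise, set against B3LYP-D3(BJ)/def2-SVP, M06-2X/6-31G(d)//B3LYP-D3(BJ)/def2-SVP raises the barrier, counted from the separated molecules, by 3.7 kcal/mol, both in electronic energy in the gas phase. In the same form, set against B3LYP-D3(BJ)/def2-SVP, M06-2X/def2-TZVP//B3LYP-D3(BJ)/def2-SVP raises the barrier, counted from the separated molecules, by 5.7 kcal/mol, both in electronic energy in the gas phase.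

Solvent comes last: going from the gas phase to a conductor-like polarizable continuum model of acetonitrile at B3LYP-D3(BJ)/def2-SVP, in electronic energy, lowers the barrier, counted from the separated molecules, by 4.2 kcal/mol, and going from the gas phase to the SMD (solvation model based on density) continuum model of acetonitrile at B3LYP-D3(BJ)/def2-SVP, in electronic energy, lowers the barrier, counted from the separated molecules, by 4.3 kcal/mol. A second solvent completes the series: going from the gas phase to a conductor-like polarizable continuum model of toluene at B3LYP-D3(BJ)/def2-SVP, in electronic energy, lowers the barrier, counted from the separated molecules, by 2.2 kcal/mol, and going from the gas phase to the SMD (solvation model based on density) continuum model of toluene at B3LYP-D3(BJ)/def2-SVP, in electronic energy, lowers the barrier, counted from the separated molecules, by 1.8 kcal/mol.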